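In `C[N+:7](=[CH2:9])[N-:1]C(=O)C(F)(F)F.CC(=O)[C:3]#[CH:2]>>CC(=O)[C:3]1=[CH:2][N:1](C(=O)C(F)(F)F)[N:7](C)[CH2:9]1` the bonds that have to be made are C9-C3 and N1-C2. As drawn, from left to right, this step is a 1,3-dipolar cycloaddition of an azomethine imine to an alkyne. The azomethine imine `[CH2:9]=[N+:7](C)[N-:1]C(=O)C(F)(F)F` holds a chain of three reacting atoms, C9, N7 and N1. C9 is a methylene end, doubly bonded to N7. N7 bears the formal positive charge and a methyl group, and it is singly bonded to N1. N1 bears the formal negative charge and a trifluoroacetyl group, attached through that group's carbonyl carbon. The three fluorines stand on the trifluoromethyl carbon of this group, two bonds from N1. The alkyne `[CH:2]#[C:3]C(C)=O` has two reacting carbons: C3, the internal alkyne carbon, bears an acetyl group, and C2, the terminal one, bears a hydrogen. Two other bonds change their order: C9-N7 drops to a single bond, and C3-C2, triple in the alkyne, is double in the product `CC(=O)[C:3]1=[CH:2][N:1](C(=O)C(F)(F)F)[N:7](C)[CH2:9]1`. That product holds a five-membered ring of C3, C2, N1, N7 and C9, and neither nitrogen carries a formal charge in it. In that ring C2 lies between the two ring atoms that bear acyl groups, C3 and N1, and the methyl-bearing N7 is bonded to N1. No structure was relaxed in a solvent model: each such model acts on the gas-phase geometries as they are; every barrier here is an electronic energy at B3LYP-D3(BJ)/def2-SVP; a barrier is counted from the separated molecules. In a conductor-like polarizable continuum model of acetonitrile this step's barrier is 7.7 kcal/mol; in the SMD (solvation model based on density) continuum model of acetonitrile it is 7.2 kcal/mol, and the shift is -0.5 kcal/mol. Across the 207 steps counted in this class, the shifts centre on a median of -0.7 kcal/mol, with eight of ten inside -1.3 kcal/mol to -0.3 kcal/mol; this step belongs to those counted and lies within that span. As for a further step of this class, the class's rule gives that step's barrier in the SMD model of acetonitrile as the one in the conductor-like model of acetonitrile less 0.7 kcal/mol, the margin being 0.6 kcal/mol (so far does the span reach from its median); the margin speaks of the shift alone and leaves open whether either model is right; more than half of the median shift is margin here (0.6 kcal/mol of 0.7 kcal/mol): the direction carries to a further step, the size much less so. On the present step 7.7 kcal/mol less 0.7 kcal/mol comes out at 7.0 kcal/mol, while the SMD model of acetonitrile gives 7.2 kcal/mol, and that leaves 0.2 kcal/mol, inside the margin; without the 0.7 kcal/mol of the rule the gap is 0.5 kcal/mol.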